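`O=c1o[cH:8][cH:4][cH:7][cH:5]1.C1CC1[CH:9]=[CH2:6]>>O=C1O[C@H:8]2[CH:4]=[CH:7][C@@H:5]1[CH2:6][C@H:9]2C1CC1`

`O=c1o[cH:8][cH:4][cH:7][cH:5]1.CC(=O)N(C)[CH:9]=[CH2:6]>>CC(=O)N(C)[C@@H:9]1[C@@H:8]2OC(=O)[C@@H:5]([CH:7]=[CH:4]2)[CH2:6]1`

Taken from left to right as drawn, the one reaction is a Diels-Alder reaction of a 2-pyrone with an alkene and so is the other.

One group is all that changes between the two reactions: C9 bears a cyclopropyl group in the cyclopropyl member and an acetyl(methyl)amino group in the acetyl(methyl)amino member. The left-hand side of each reaction holds two molecules: the pyrone, whose ring runs from the carbonyl carbon through C5, C7, C4 and C8 to the ring oxygen, and an alkene whose double bond joins C9 to the methylene end C6. The right-hand side holds one molecule, a bicyclic lactone with C5 and C8 as bridgeheads, linked by three two-atom bridges: C7 and C4, the carbonyl carbon and the ring oxygen, and C6 and C9. In both members two bonds are new on the right-hand side, C5-C6 and C8-C9. No connection between atoms is gone, but C7-C4 rises to a double bond, while C5-C7, C4-C8 and C6-C9 each drop to a single bond. The changed group stands directly on C9, an atom whose bonds change: on the left-hand side an alkene carbon, on the right-hand side a ring carbon bonded to C8 and C6. The atom bonded to C9 is a carbon of the three-membered ring in the cyclopropyl member and the nitrogen in the acetyl(methyl)amino member.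

Two reaction energies within 1.0 kcal/mol of each other are too close to call; otherwise the more negative one is named as the lower; only the kind of energy changes; level and medium stay B3LYP-D3(BJ)/def2-SVP and the gas phase; neither kind of energy has structures of its own: structures and harmonic frequencies are those of B3LYP-D3(BJ)/def2-SVP; a reaction energy is, for both members, the difference between the separate, relaxed molecules of the two sides, left-hand side subtracted from right-hand side; in the free energies the temperature is 298.15 K and each molecule is an ideal gas at 1 atm; where two molecules become one, the free motion of two is traded for vibration in one, and the entropy so lost puts the reaction energy in free energy above the electronic one.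

The cyclopropyl member's reaction energy in electronic energy amounts to -25.5 kcal/mol, the acetyl(methyl)amino member's to -20.6 kcal/mol: the cyclopropyl member is lower in reaction energy by 4.9 kcal/mol.

In free energy the cyclopropyl member shows a reaction energy of -7.0 kcal/mol, the acetyl(methyl)amino member one of -2.5 kcal/mol; the two differ by 4.5 kcal/mol, with the cyclopropyl member the lower.

Run the acetyl(methyl)amino member's reaction forwards and the cyclopropyl member's backwards, on paper: the energy of that exchange is the acetyl(methyl)amino member's reaction energy less the cyclopropyl member's.

Between electronic energy and free energy the shifts in reaction energy are +18.5 kcal/mol for the cyclopropyl member, +18.1 kcal/mol for the acetyl(methyl)amino member; that takes the difference from +4.9 kcal/mol to +4.5 kcal/mol: a change of 0.4 kcal/mol.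

From 125 reactions of this class 178 pairs were formed and counted: this change of the kind of energy shifts a reaction energy by 18.7 kcal/mol and the difference within a pair by 0.3 kcal/mol, median sizes; in eight pairs out of ten the difference changes by at most 0.7 kcal/mol; ranking is possible in electronic energy for 124 pairs: in free energy the ranking comes out the same in 109, opposite in none, too close to call in 15; this pair is part of that count.

If a further pair from the class is to be judged, take the difference as it stands in electronic energy and use that value in free energy: eight pairs out of ten stay within 0.7 kcal/mol; the lower member stays the lower in 109 of 124 pairs that can be ranked; one reaction energy alone shifts by 18.7 kcal/mol in the median, at least double the 0.3 kcal/mol of a difference; whether the harmonic treatment is right in itself, these counts do not say.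

In this pair the difference changes by 0.4 kcal/mol, within the rule's 0.7 kcal/mol; the cyclopropyl member stays the lower member, in electronic energy and in free energy.

How often such an estimate holds was counted on some computed cases of the class; for further cases it may hold less often.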